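`O=[C:1]=[CH:4]Br.FC(F)[CH:9]=[O:3]>>O=[C:1]1[C@H:4](Br)[C@@H:9](C(F)F)[O:3]1`

`O=[C:1]=[CH:4]F.FC(F)[CH:9]=[O:3]>>O=[C:1]1[C@H:4](F)[C@@H:9](C(F)F)[O:3]1`

Taken from left to right as drawn, the one reaction is a [2+2] cycloaddition of a ketene with a carbonyl compound to a beta-lactone and so is the other.

The single change between the two structures is the halogen on C4: bromine in the bromo member, fluorine in the fluoro member. The left-hand side of each reaction holds two separate molecules: a ketene, with C1 bonded to C4 by a double bond, and an aldehyde, whose carbonyl group is C9 and O3 and whose C9 bears a difluoromethyl group. The right-hand side holds one molecule, a four-membered beta-lactone. Its ring consists of C1, C4, C9 and O3. In both members the new bonds are C4-C9 and C1-O3, while C4-C1 drops to a single bond and C9-O3 drops to a single bond. The halogen sits directly on C4, an atom whose bonds change, on both sides.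

Structures are not part of the comparison: reactants and products are those of B3LYP-D3(BJ)/def2-SVP, and so are the harmonic frequencies; for both members the reaction energy is taken between the separate, relaxed molecules of the two sides, right-hand side less left-hand side; two reaction energies within 1.0 kcal/mol of each other are too close to call; otherwise the more negative one is named as the lower; the four reaction energies are computed at B3LYP-D3(BJ)/def2-SVP for the gas phase; in the zero-point-corrected energy each molecule's electronic energy is raised by the zero-point energy of its harmonic vibrations. For the reaction energy in electronic energy the calculation returns -40.4 kcal/mol for the bromo member and -48.6 kcal/mol for the fluoro member: a difference of 8.2 kcal/mol, and the fluoro member lies lower. In the zero-point-corrected energy, -35.7 kcal/mol is computed as the reaction energy of the bromo member, -43.6 kcal/mol as that of the fluoro member; the two differ by 7.9 kcal/mol, with the fluoro member the lower. Run the fluoro member's reaction forwards and the bromo member's backwards, on paper: the energy of that exchange is the fluoro member's reaction energy less the bromo member's. Between electronic energy and the zero-point-corrected energy the shifts in reaction energy are +4.7 kcal/mol for the bromo member, +5.0 kcal/mol for the fluoro member: the difference goes from -8.2 kcal/mol to -7.9 kcal/mol, a change of 0.3 kcal/mol. From 357 reactions of this class 461 pairs were formed and counted: the median shift of a reaction energy is 4.8 kcal/mol in size, the median change of a difference 0.2 kcal/mol; eight in ten differences change by 0.4 kcal/mol or less; a lower member is named in electronic energy in 393 pairs; in the zero-point-corrected energy that member stays lower in 388, gives way in none, and the call is too close in 5; this pair was itself counted. If a further pair from the class is to be judged, no correction is applied: the difference in electronic energy is taken over in the zero-point-corrected energy, and eight times out of ten that misses by 0.4 kcal/mol or less; in 388 of the 393 ranked pairs the lower member stays the same; single reaction energies are shifted at least twice as much, 4.8 kcal/mol against 0.2 kcal/mol in the median; the 0.4 kcal/mol reflects how the differences scatter, not how accurate the harmonic treatment is. This pair's own difference changes by 0.3 kcal/mol between the two settings, within the rule's 0.4 kcal/mol; the ranking is the same both times: the fluoro member lies lower in electronic energy and in the zero-point-corrected energy.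

How often such an estimate holds was counted on some computed cases of the class; for further cases it may hold less often.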